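The step is drawn as `n1[nH]c(cc1C(F)(F)F)C(c1cc(Cl)c([c:2]c1OC[CH:3]=[CH2:6])C)=O>>FC(c1n[nH]c(C(=O)c2c3[c:2]([CH2:6][CH:3]CO3)c(c(c2)Cl)C)c1)(F)F`. C2 is the ring carbon that carries the unpaired electron and bears no substituent. One of its ring neighbours holds the methyl group, and the chlorine sits on the carbon beyond that neighbour. The other ring neighbour holds the oxygen of the allyl ether, and the carbon beyond this one holds the carbonyl group, which links the benzene ring to a pyrazole ring with a trifluoromethyl group. On the allyl side, the oxygen is joined to a methylene group, next comes C3 with its one hydrogen, and C6 is the terminal methylene carbon of the double bond. The drawing shows a six-membered ring closure by an aryl radical onto an allyl group. One bond forms, C6-C2, and C6-C3 falls to a single bond; the product carries the unpaired electron on C3.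

How far apart are C6 and C2 at the transition state? How long is C6-C3 in that structure? The transition state has C6-C2 measuring 2.32 Å at the saddle, beside C6-C3 of length 1.35 Å at the transition state. For comparison, the drawn double bond shows a C6-C3 distance of 1.32 Å at the path's start. The same two bonds show a C6-C2 separation of 1.51 Å at the product end and C6-C3 measuring 1.48 Å at the product end of the path.

How high is the barrier, and how much energy separates the two sides of the step? The origin of the geometries and energies is a neural network potential named OrbMol v2. For the energies, gas-phase electronic energy is meant, measured from the minimum at the start of the path. The step comes with a barrier of 6.6 kcal/mol. Its balance is a reaction energy of -38.1 kcal/mol, from the first minimum to the last. The path was traced from a single starting conformer. The potential approximates ωB97M-V with def2-TZVPD.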